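How does the carbon chain on oxygen in `C/[CH:7]=[CH:9]\[CH2:1][O:2][C:5](=[NH:8])C(F)(F)F` reach nitrogen, and how high is the climb on the way?

Good question, and the drawing already tells us a lot, so let us begin there. C5 carries the trifluoromethyl group. It is joined to N8 by a double bond and to O2 by a single bond, and N8 bears one hydrogen. O2 is tied to the methylene carbon C1, and C1 is joined to C9. C9 is doubly bonded to C7, the alkene is cis, and C7 carries a methyl group.

The product is `[CH2:1]=[CH:9][C@H:7](C)[NH:8][C:5](=[O:2])C(F)(F)F`. Compare the two drawings atom by atom. N8-C7 forms and O2-C1 breaks. In the same step, C5-O2 rises to a double bond and C1-C9 rises to a double bond, while N8-C5 drops to a single bond and C9-C7 drops to a single bond. The reacting atoms N8, C5, O2, C1, C9 and C7 form a ring of six atoms in a chair at the transition state. Keep those six atoms in view from here on.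

Now, what would one expect from these structures alone? From the structures one would expect a single pericyclic shift through one transition state, with no intermediate. The forecaster concluded that the bonds would change in one stage. The forecaster reasoned that the trifluoromethyl group on C5 would withdraw electrons strongly and would leave O2 better at accepting charge. It thought that the methyl group on C7 would help by stabilising partial positive charge where N8 attacks. The forecaster inferred that the breaking of O2-C1 should run ahead of the forming of N8-C7. The transition state should stand roughly midway along the path. The forecaster reasoned that the cis alkene would cost energy in the chair and would push the barrier upward.

Let us now walk the path in the calculation, from the reactant end to the product end. The level is B3LYP-D3(BJ)/def2-SVP in the gas phase and the energies are given in electronic energy, unless something else is named; a barrier is counted from the minimum at the reactant end of the path. By bond order is meant the Wiberg bond order in the IAO basis. Two distances deserve your eye on the way up, those of N8-C7 and O2-C1, and each time you should read the length beside its bond order. At 27% of the stretch of the path in which the bonds change the electronic energy at B3LYP-D3(BJ)/def2-SVP in the gas phase is 30.0 kcal/mol above the minimum at the reactant end of the path, with N8-C7 at 2.39 Å (bond order 0.14), O2-C1 at 1.85 Å (0.54).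

How high is the summit? At the top of the path the calculation finds a barrier in electronic energy above the minimum at the reactant end of the path at B3LYP-D3(BJ)/def2-SVP in the gas phase that comes to 32.2 kcal/mol. Beside it stands a barrier in electronic energy above the minimum at the reactant end of the path at ωB97M-V/def2-TZVP//B3LYP-D3(BJ)/def2-SVP in the gas phase that comes to 37.0 kcal/mol. Turning to the height of the climb, the blind forecast of 27.0 kcal/mol for the barrier in electronic energy above the minimum at the reactant end of the path at B3LYP-D3(BJ)/def2-SVP in the gas phase was 5.2 kcal/mol too low.

Where on the path does the summit stand? The transition state lies at 41% of the stretch of the path in which the bonds change. The blind forecast that the transition state would be central holds: judged by how far the bond changes have come, the transition state is central.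

Past the summit, look at the same two bonds once more, close to the product end. At 97% of the stretch of the path in which the bonds change the electronic energy at B3LYP-D3(BJ)/def2-SVP in the gas phase is 6.5 kcal/mol above the minimum at the reactant end of the path, with N8-C7 at 1.58 Å (bond order 0.88), O2-C1 at 2.46 Å (0.03).

That leaves your last point to settle: do the two bonds change together, or one after the other? O2-C1 reaches half of its change at 34% of the stretch of the path in which the bonds change, and N8-C7 reaches half of its change at 58% of that stretch. O2-C1 is further along than N8-C7 at the transition state. On the sequence, the blind forecast that O2-C1 would change before N8-C7 along the path holds: along the path N8-C7 lags behind O2-C1. The forecast that the path would run in one stage holds: along the path the bonds change in one stage.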